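What does this step do to its two molecules, and what does the count of those molecules tell me about it?

Start from the drawing: `O=[C:7]=[CH:1]C(F)(F)F.FC(F)(F)c1cccc([CH:4]=[O:6])c1>>O=[C:7]1[C@H:1](C(F)(F)F)[C@@H:4](c2cccc(C(F)(F)F)c2)[O:6]1`.

As drawn, from left to right, this step is a [2+2] cycloaddition of a ketene with a carbonyl compound to a beta-lactone.

Take the left side of the drawing, where two separate molecules stand. One is a ketene, and its central carbon, C7, has one double bond to its oxygen and another to C1. A trifluoromethyl group sits directly on C1, and one hydrogen completes that carbon. The other molecule is an aromatic aldehyde, with C4 as its carbonyl carbon and O6 as its carbonyl oxygen. The aromatic ring sits directly on C4, and a further trifluoromethyl group stands on that ring, meta to C4.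

The right side of the drawing holds one molecule, a beta-lactone. Its ring has four members: three carbons and one oxygen. Two bonds form in this step. C1-C4 forms between the carbon that bears the trifluoromethyl group and the former aldehyde carbon. C7-O6 forms between the former central carbon of the ketene and the former aldehyde oxygen, and this bond is the ring's ester link. C1-C7 drops to a single bond. C4-O6 also drops to a single bond. The trifluoromethyl group and the aromatic ring stand on adjacent ring carbons in the product. C1 and C4 are stereocentres there, and the drawing gives each a defined configuration.

In this class two molecules become one; energies, geometries and harmonic frequencies alike come from B3LYP-D3(BJ)/def2-SVP, gas phase; both reaction energies are taken between the separate, relaxed molecules of the two sides, the reactant side's energy being taken off the product side's; free energies are for ideal gases at 298.15 K, each species at 1 atm.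

For this step the calculation gives a reaction energy of -28.7 kcal/mol in electronic energy and of -11.3 kcal/mol in free energy: its correction is +17.4 kcal/mol.

Two molecules end as one, so free motion has turned into vibration: the entropy term alone comes to +14.1 kcal/mol; the remaining +3.3 kcal/mol of the correction comes from zero-point energy and thermal enthalpy.

Class aside, over 22,021 computed steps in which two molecules become one, none larger than 28 non-hydrogen atoms, the correction has a median of +18.1 kcal/mol, and four in five lie between +16.1 kcal/mol and +19.7 kcal/mol; for a similar step of a class not counted here: add 18.1 kcal/mol to its electronic reaction energy; margin 2.0 kcal/mol. That count is mostly of cycloadditions, though, and a whole class of any kind can lie outside its margin, often at about 15 kcal/mol.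

Narrowed to this class (383 counted steps) the median correction is +18.2 kcal/mol and four in five fall between +17.1 kcal/mol and +19.0 kcal/mol; this step's own correction lies inside that range.

To estimate the reaction energy in free energy of a further step of this class, add 18.2 kcal/mol to its electronic reaction energy and allow 1.1 kcal/mol, that range's farthest reach from its median; a margin here is on the correction alone, not on the reaction energy's own accuracy.

On this step, by the count of molecules alone, -28.7 kcal/mol plus 18.1 kcal/mol gives -10.6 kcal/mol, 0.7 kcal/mol from the computed -11.3 kcal/mol: inside the count's margin of 2.0 kcal/mol.

The class's rule on this step: -28.7 kcal/mol plus 18.2 kcal/mol gives -10.5 kcal/mol, 0.8 kcal/mol from the computed -11.3 kcal/mol, inside the class's margin of 1.1 kcal/mol; here the coarser rule comes nearer.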